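`N[C:7]1([OH:6])C(N[C:5](O)=[O:2])C[CH2:3]1`

The reactant is a cyclobutane in which the ring carbon C7 bears an amino group and the hydroxyl group O6-H6, and the ring carbon next to it bears the nitrogen of a carbamic acid group, whose carbon C5 holds a second hydroxyl group and the double-bonded oxygen O2: `N[C:7]1([OH:6])C(N[C:5](O)=[O:2])C[CH2:3]1>>N[C:7](C1C[CH2:3][C:5](O)([OH:2])N1)=[O:6]`. In this step a carbon-carbon bond forms, a hydrogen-oxygen bond forms, a carbon-carbon bond breaks, a hydrogen-oxygen bond breaks, a carbon-oxygen single bond becomes a double bond and a carbon-oxygen double bond becomes a single bond; the steps of its class, steps that start from one molecule, taken from two public data sets and computed anew, all share this pattern of bonds between the same elements. For the class it counts which bonds change and which of them share an atom, nothing else in the molecule; no member has more than 10 non-hydrogen atoms. C7 has two ring neighbours: that substituted carbon and the methylene carbon C3. C5 lies outside the ring, joined to it through the nitrogen, and in the reactant it has a bond to neither C3 nor C7. H6 sits on O6, and O2 carries no hydrogen. In the step C3-C7 breaks, which opens the four-membered ring, and C5-C3 forms, which joins the methylene carbon to the carbamic acid carbon. The hydrogen passes between the two oxygens: O6-H6 breaks and O2-H6 forms. C7-O6 rises to a double bond and C5-O2 drops to a single bond. At the saddle point these reacting atoms, C3, C5, C7, O2, O6 and H6, form a ring of six atoms. The product `N[C:7](=[O:6])C1C[CH2:3][C:5](O)([OH:2])N1` holds a new five-membered ring, a pyrrolidine, in which C5 now bears two hydroxyl groups beside the ring nitrogen and C3, and C7, outside the ring, is the carbonyl carbon of a primary amide. Barriers from the minimum at the reactant end of the path, in electronic energy, in the gas phase, on geometries optimised at B3LYP-D3(BJ)/def2-SVP. This step's barrier reads 57.9 kcal/mol at B3LYP-D3(BJ)/def2-SVP and 64.7 kcal/mol at ωB97M-V/def2-TZVP, a move by +6.8 kcal/mol. In its class, 178 steps computed alike, the same change comes to +4.3 kcal/mol in the median and to between +1.9 kcal/mol and +7.0 kcal/mol in eight of ten: this step lies inside that span. The barrier at B3LYP-D3(BJ)/def2-SVP with the class's median added came within 2.7 kcal/mol of the barrier at ωB97M-V/def2-TZVP in eight of ten or more of these steps: allow for as much on a next step of the class. Left as it stands, this step's 57.9 kcal/mol at B3LYP-D3(BJ)/def2-SVP lies 6.8 kcal/mol from its barrier at ωB97M-V/def2-TZVP; with the median added the sum reads 62.2 kcal/mol and misses by 2.5 kcal/mol: within the allowance. This step is one of the 178 steps counted.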